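`C/[N+:6]([CH2-:3])=[CH:1]\C.CC(C)[C:4]#[C:8]C`

Four reactions share one reactant, `[CH2-:3]/[N+:6](C)=[CH:1]/C`, and its three reacting atoms: the methylene end C3 with a formal negative charge, the nitrogen N6 with a formal positive charge and a methyl group, and C1, doubly bonded to N6 and carrying a methyl group and a hydrogen. The second reactant in each case is an alkyne whose triple bond joins C8, which carries a methyl group, to C4, which carries the group that varies. The isopropyl member serves as the drawn example: `C/[N+:6]([CH2-:3])=[CH:1]\C.CC(C)[C:4]#[C:8]C>>CC(C)[C:4]1=[C:8](C)[C@@H:1](C)[N:6](C)[CH2:3]1`. Two bonds form, C1-C8 and C3-C4, in a transition state whose reacting atoms make a ring of five atoms. In the product, C1-N6 is a single bond, C8-C4 is the double bond of the ring, and N6 carries no formal charge.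

The group on C4 sits directly on a reacting atom. Its four forms are the isopropyl group in `C[C:8]#[C:4]C(C)C`, the 2-furyl group in `C[C:8]#[C:4]c1ccco1`, the propyl group in `C[C:8]#[C:4]CCC` and the 3-furyl group in `C[C:8]#[C:4]c1ccoc1`. The members fall into two pairs. In the isopropyl and propyl members, C4 is bonded to a saturated carbon. That carbon bears two methyl groups in the isopropyl member and an ethyl chain in the propyl member. In the two furyl members, C4 is bonded to a carbon of a five-membered ring that contains one oxygen atom. In the 2-furyl member that ring carbon is bonded to the oxygen; in the 3-furyl member one further ring carbon stands between them.

Three questions are open. How high is the barrier for each member? Which other quantity changes from member to member along with it? And what do the two new bonds look like at the transition state?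

For the energies, the level is ωB97M-V/def2-TZVP//B3LYP-D3(BJ)/def2-SVP in the gas phase, the energies are given in electronic energy and a barrier is counted from the separated molecules, unless something else is named. In rising order of the barrier in electronic energy above the separated molecules at ωB97M-V/def2-TZVP//B3LYP-D3(BJ)/def2-SVP in the gas phase: the 2-furyl member, -1.2 kcal/mol; the 3-furyl member, 0.6 kcal/mol, and the isopropyl member, 0.8 kcal/mol, and the propyl member, 1.4 kcal/mol, about the same. Across the series the calculation finds a range of 2.6 kcal/mol between the lowest and the highest value of the barrier in electronic energy above the separated molecules at ωB97M-V/def2-TZVP//B3LYP-D3(BJ)/def2-SVP in the gas phase in the series.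

The next quantity is the energy of the whole reaction, from the separated reactants to the ring. In rising order of the reaction energy in electronic energy between the separate, relaxed molecules of the two sides at ωB97M-V/def2-TZVP//B3LYP-D3(BJ)/def2-SVP in the gas phase: the 2-furyl member, -92.8 kcal/mol; the 3-furyl member, -90.3 kcal/mol, and the propyl member, -90.0 kcal/mol, and the isopropyl member, -89.6 kcal/mol, about the same.

Now the distances at the transition state, taken one forming bond at a time. Where does C1-C8 stand in each member? In rising order of the length of C1-C8 at the transition state: the 3-furyl member, 2.52 Å; the 2-furyl member, 2.56 Å, and the propyl member, 2.57 Å, and the isopropyl member, 2.58 Å, about the same. And C3-C4? In rising order of the length of C3-C4 at the transition state: the propyl member, 2.50 Å, and the isopropyl member, 2.51 Å, about the same; the 3-furyl member, 2.57 Å; the 2-furyl member, 2.62 Å.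

Bond orders give a second view of the same two bonds. The bond orders are of Wiberg's kind, in the IAO basis, at B3LYP-D3(BJ)/def2-SVP. The transition state is early in all four members. How far along are the bonds in each member? In the calculation, the two forming bonds have made 18% of their change in bond order on average at the transition state of the isopropyl member, and the two forming bonds have made 18% of their change in bond order on average at the transition state of the propyl member. Likewise, the two forming bonds have made 15% of their change in bond order on average at the transition state of the 2-furyl member, and the two forming bonds have made 18% of their change in bond order on average at the transition state of the 3-furyl member.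

Do the two forming bonds share this change evenly? The optimised structures carry a synchronicity of 0.95 at the transition state of the isopropyl member and a synchronicity of 0.95 at the transition state of the propyl member. Beside these stand a synchronicity of 0.92 at the transition state of the 2-furyl member and a synchronicity of 0.94 at the transition state of the 3-furyl member.

Does one of the two bonds stand ahead of the other in any member? At the transition state of the isopropyl member, C3-C4 and C1-C8 are about equally far along, and C3-C4 and C1-C8 are about equally far along at the transition state of the propyl member. Likewise, at the transition state of the 2-furyl member, C1-C8 and C3-C4 are about equally far along, and C1-C8 and C3-C4 are about equally far along at the transition state of the 3-furyl member.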